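Start with the drawing. The nitrone `C/[N+:5]([O-:9])=[CH:6]/c1cccc(Cl)c1` has a methyl group on N5, a chlorinated aryl ring and one hydrogen on C6, and O9 attached to N5 and nothing else. The alkyne `FC(F)[C:1]#[CH:2]` has a difluoromethyl group on C1 and only a hydrogen on C2. C6 and C1 each carry a carbon substituent, while O9 and C2 carry none.

Two ends meet two ends, and there are two ways to pair them. On the path called substituted carbon at oxygen, drawn as `C/[N+:5]([O-:9])=[CH:6]/c1cccc(Cl)c1.FC(F)[C:1]#[CH:2]>>C[N:5]1[O:9][C:1](C(F)F)=[CH:2][C@H:6]1c1cccc(Cl)c1`, C6-C2 forms and O9-C1 forms. On the path called substituted carbon at carbon, drawn as `C/[N+:5]([O-:9])=[CH:6]/c1cccc(Cl)c1.FC(F)[C:1]#[CH:2]>>C[N:5]1[O:9][CH:2]=[C:1](C(F)F)[C@@H:6]1c1cccc(Cl)c1`, C6-C1 forms and O9-C2 forms. On both, C6-N5 drops to a single bond and C1-C2 drops to a double bond. Each product is a ring of five atoms. The difluoromethyl group ends up on the ring carbon bonded to O9 on the one path and on the ring carbon bonded to C6 on the other.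

From the structures alone, the forecaster reasoned that the difluoromethyl group would polarize the triple bond only weakly. The forecaster judged that the size of the orbitals at the terminal carbon would then be a dominant term. The forecaster expected that C2 would carry the larger orbital coefficient and would pair with the aryl-bearing C6. The substituted carbon C1 should then go to the small oxygen O9. The forecaster argued that the opposite pairing would force the difluoromethyl group and the chlorinated ring into adjacent positions at a cost in energy. The forecaster expected that the path with the substituted carbon at oxygen would have the lower barrier. It also guessed a figure for the gap.

The setting, unless another is named: electronic energy, ωB97M-V/def2-TZVP//B3LYP-D3(BJ)/def2-SVP, the gas phase, with a barrier measured from the separated molecules. Now the two barriers. The blind forecast that the substituted carbon at oxygen path would have the lower barrier does not hold: the barrier in electronic energy above the separated molecules at ωB97M-V/def2-TZVP//B3LYP-D3(BJ)/def2-SVP in the gas phase on the substituted carbon at oxygen path, 11.5 kcal/mol, is higher than that on the substituted carbon at carbon path, 10.2 kcal/mol. The blind forecast of 2.0 kcal/mol for the gap by which the substituted carbon at oxygen path would lie below the other, both barriers taken in electronic energy above the separated molecules at ωB97M-V/def2-TZVP//B3LYP-D3(BJ)/def2-SVP in the gas phase, came out 3.3 kcal/mol too large.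

In the calculation, the barrier in electronic energy above the separated molecules at ωB97M-V/def2-TZVP//B3LYP-D3(BJ)/def2-SVP in the gas phase of the substituted carbon at carbon path lies 1.3 kcal/mol below that of the substituted carbon at oxygen path. The substituted carbon at carbon path is favoured over the substituted carbon at oxygen path, of the paths computed.

What do the two transition states look like? At each one the reacting atoms form a ring of five atoms. By bond order is meant the Wiberg bond order in the IAO basis, at B3LYP-D3(BJ)/def2-SVP. Take the new bonds one path at a time: C6-C2 has covered 35% of the way to its product bond order at the transition state of the substituted carbon at oxygen path, and O9-C1 has covered 31% of the way to its product bond order. The new bonds of the other pairing come next: C6-C1 has covered 30% of the way to its product bond order at the transition state of the substituted carbon at carbon path, and O9-C2 has covered 33% of the way to its product bond order. O9-C2 and C6-C1 are about equally far along at the transition state of the substituted carbon at carbon path. Along the reaction, the transition state is early in both paths. The two paths are about the same in the mean share of their change in bond order that the two forming bonds have made and the synchronicity, all at the transition state.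

Next, the two products, with the difluoromethyl group in its two ring positions. The reaction energy in electronic energy between the separate, relaxed molecules of the two sides at ωB97M-V/def2-TZVP//B3LYP-D3(BJ)/def2-SVP in the gas phase on the substituted carbon at oxygen path, -49.9 kcal/mol, is higher than that on the substituted carbon at carbon path, -52.6 kcal/mol.

Finally, at the level used for the geometries themselves, the barrier in electronic energy above the separated molecules at B3LYP-D3(BJ)/def2-SVP in the gas phase on the substituted carbon at carbon path, 5.7 kcal/mol, is lower than that on the substituted carbon at oxygen path, 7.6 kcal/mol.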